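Which bonds change in the step `C=C(c1cccc(C#N)c1)/[CH:9]=[CH:2]\[CH:7]=[CH:1]/[CH3:8]>>C=C(c1cccc(C#N)c1)[CH2:9]/[CH:2]=[CH:7]\[CH:1]=[CH2:8]`, how high is its barrier, and what margin belongs to a further reaction of the same class?

The reactant, `C=C(/[CH:9]=[CH:2]\[CH:7]=[CH:1]/[CH3:8])c1cccc(C#N)c1`, is an open chain of seven carbons with three double bonds. One end of the chain is a methyl group: its carbon, C8, bears H8 and two further hydrogens. C8 is bonded to C1, which bears one hydrogen. C9 bears one hydrogen as well, and its other neighbour outside the reacting atoms is a carbon that carries a terminal methylene group and a phenyl ring with a cyano group in the meta position. C2 and C7 bear one hydrogen each and no substituent.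

The step drawn here, read from left to right, is a [1,5]-sigmatropic hydrogen shift.

The reacting carbons run in one unbroken line: C8, C1, C7, C2, C9. As drawn, C1 and C7 share a cis double bond, C2 and C9 share another, and C7 and C2 are joined by a single bond. One bond breaks and one forms: H8-C8 breaks, and H8-C9 forms. Four further bonds change their order. C1-C7 drops to a single bond, and so does C2-C9. C8-C1 rises to a double bond, and so does C7-C2. The phenyl ring, the cyano group and the terminal methylene group keep all their bonds.

What is new in the product, `[CH2:8]=[CH:1]/[CH:7]=[CH:2]\[CH2:9]C(=C)c1cccc(C#N)c1`, is a diene with a vinyl end at C8, which now bears two hydrogens, and a cis double bond at C2. C9 is now a methylene carbon bearing the former H8 and one further hydrogen.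

B3LYP-D3(BJ)/def2-SVP, gas phase, for energies, geometries and harmonic frequencies alike; in this class one molecule passes through the saddle point, and both barriers count from the reactant at its lowest located minimum. The energy that vibrations keep at absolute zero, the zero-point energy, differs between starting point and saddle point: that difference is added. 38.0 kcal/mol in electronic energy, 35.1 kcal/mol with zero-point energy: a correction of -2.9 kcal/mol. Four in five of 610 counted reactions of the class show a correction from -3.5 kcal/mol to -2.4 kcal/mol, median -3.0 kcal/mol. Taking 3.0 kcal/mol off the electronic barrier of each of these reactions gave the one with zero-point energy to within 0.6 kcal/mol in at least four cases in five: the margin to keep. 38.0 kcal/mol less 3.0 kcal/mol leaves 35.0 kcal/mol; computed: 35.1 kcal/mol; the gap, 0.1 kcal/mol, lies inside the margin.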